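What the forecaster could see: the structures, the bonds that change, the level, the medium and what was being asked. What it could not see: any number from the calculation. Start from the same place. The step as drawn is `C=C/[CH:6]=[N+:5](\C)[CH2-:1].C/[CH:3]=[CH:7]/CC#N>>C=C[C@H:6]1[N:5](C)[CH2:1][C@H:7](CC#N)[C@H:3]1C`.

The step drawn here, read from left to right, is a 1,3-dipolar cycloaddition of an azomethine ylide to an alkene.

Partner A is `C=C/[CH:6]=[N+:5](/[CH2-:1])C`, which bears C1, N5 and C6, and partner B is `C/[CH:3]=[CH:7]/CC#N`, which bears C3 and C7.

Reading the drawing: in partner A, C6 is double-bonded to N5 and carries a vinyl group. N5 bears the positive charge and a methyl group, and C1 is a bare methylene end with the negative charge. In partner B, C3 and C7 share the double bond, C3 carries a methyl group and C7 a cyanomethyl group. In the product C6-N5 drops to a single bond and so does C3-C7. C6-C3 and C1-C7 are the two new bonds, and with N5 they close a five-membered ring.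

Now the forecaster's line of thought. The forecaster reasoned that the methyl and cyanomethyl groups did not conjugate with the double bond, and that no strong match between the partners would lower the barrier. It also thought that two alkyl groups on the alkene would raise the barrier relative to a terminal alkene. The vinyl group should stabilise the dipole as well. The forecaster concluded that these penalties would add to the barrier, and it guessed a figure for the height. The vinyl group should also make C6 less reactive, and the bare methylene C1 should be the more accessible end. The forecaster expected C1-C7 to be the shorter of the two new bonds at the transition state, and it guessed a distance for each. The forecaster expected a strongly exothermic step, and it reasoned that such a step should have an early transition state with both new bonds still long.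

Now the calculation, and first the convention for its energies: unless something else is named, barriers are counted from the separated molecules and given in electronic energy, in the gas phase, at ωB97M-V/def2-TZVP//B3LYP-D3(BJ)/def2-SVP. The end points of the step come first, and the calculation gives a -68.4 kcal/mol reaction energy in electronic energy between the separate, relaxed molecules of the two sides at ωB97M-V/def2-TZVP//B3LYP-D3(BJ)/def2-SVP in the gas phase. How high is the step itself? One figure is a 6.6 kcal/mol barrier in electronic energy above the complex of the two partners at ωB97M-V/def2-TZVP//B3LYP-D3(BJ)/def2-SVP in the gas phase. Next comes a -0.2 kcal/mol barrier in electronic energy above the separated molecules at ωB97M-V/def2-TZVP//B3LYP-D3(BJ)/def2-SVP in the gas phase; the blind forecast of 16.0 kcal/mol for the barrier in electronic energy above the separated molecules at ωB97M-V/def2-TZVP//B3LYP-D3(BJ)/def2-SVP in the gas phase turned out 16.2 kcal/mol too high.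

The minus sign means that the saddle point lies below the separated molecules, which first bind to a complex 6.8 kcal/mol below them.

What goes into that saddle point? Distortion next: the electronic distortion energy of partner A at B3LYP-D3(BJ)/def2-SVP in the gas phase, 7.6 kcal/mol, and that of partner B, 8.3 kcal/mol, are about the same. Against that cost stands an electronic interaction energy of -18.8 kcal/mol between the two distorted partners at the transition state at B3LYP-D3(BJ)/def2-SVP in the gas phase.

Then the frontier orbitals, with the HOMO of partner A at -4.2 eV at B3LYP-D3(BJ)/def2-SVP and the LUMO of partner B at 0.1 eV at B3LYP-D3(BJ)/def2-SVP. For the pairing in each direction, the gap from the HOMO of partner B to the LUMO of partner A at B3LYP-D3(BJ)/def2-SVP, 6.4 eV, is larger than the gap from the HOMO of partner A to the LUMO of partner B at B3LYP-D3(BJ)/def2-SVP, 4.2 eV.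

One more convention before the electrons and bonds: the charges are IAO charges and the bond orders are of Wiberg's kind, in the IAO basis, at B3LYP-D3(BJ)/def2-SVP. Charge does move between the partners: partner A has given up 0.14 e of charge at the transition state, and partner B has taken up 0.14 e of charge at the transition state.

How far apart are the reacting carbons at the saddle point? The optimised structure has C6-C3 measuring 2.45 Å at the transition state. The forecast of 2.40 Å for C6-C3 turned out 0.05 Å too short, which counts as a hit. At the methylene end, the structure shows C1-C7 measuring 2.36 Å. The forecast of 2.20 Å for C1-C7 turned out 0.16 Å too short. Set side by side, C1-C7 at the transition state, 2.36 Å, is shorter than C6-C3, 2.45 Å. The same two bonds finish with C6-C3 measuring 1.58 Å at the product end of the path and C1-C7 measuring 1.55 Å.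

Lengths alone leave the bonding open, so on to bond orders. The two new bonds stand at a C6-C3 bond order of 0.25 at the transition state and a C1-C7 bond order of 0.30. The bonds inside the partners show a C6-N5 bond order of 1.27, a C3-C7 bond order of 1.59 and an N5-C1 bond order of 1.31. As for progress, C6-C3 has covered 26% of the way to its product bond order, and C1-C7 has covered 31% of the way to its product bond order. Over both, on average the two forming bonds stand at 29% of their change in bond order. Comparing the pair, C1-C7 and C6-C3 are about equally far along at the transition state. Along the whole route, the path runs in one stage.

The remaining question is where the saddle point lies along the path: the blind forecast that the transition state would be early holds: this is an early transition state.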